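Reaction as drawn, labels on, groups to be read off it: `O=c1o[cH:6][cH:9][c:3](C(F)(F)F)[cH:1]1.CO[C:8]#[C:2]C>>CO[C:8]1=[C:2](C)[C@@H:1]2C(=O)O[C@H:6]1[CH:9]=[C:3]2C(F)(F)F`.

As drawn, from left to right, this step is a Diels-Alder reaction of a 2-pyrone with an alkyne.

On the pyrone `O=c1[cH:1][c:3](C(F)(F)F)[cH:9][cH:6]o1`, the trifluoromethyl group sits on C3, and C3 is the direct neighbour of C1, one of the two ring carbons that get a new bond. C1 carries one hydrogen and, on its other side, the lactone carbonyl carbon. The other reacting ring carbon, C6, also carries one hydrogen and is bonded to the ring oxygen. C9, with its own hydrogen, links C6 to C3. In the alkyne `C[C:2]#[C:8]OC`, C8 carries a methoxy group through its oxygen and C2 carries a methyl group.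

The product side is one molecule, `CO[C:8]1=[C:2](C)[C@@H:1]2C(=O)O[C@H:6]1[CH:9]=[C:3]2C(F)(F)F`, a bicyclic lactone with C1 and C6 as bridgeheads. Three bridges run between them: C2 and C8; C3 and C9; the carbonyl carbon and the ring oxygen. Two bonds are new, C1-C2 and C6-C8, which puts the methoxy carbon on the carbon that carries the ring oxygen. No bond is gone outright. C2-C8, a triple bond in the alkyne, is a double bond in the product. Writing the pyrone with localised bonds, C1-C3 and C9-C6 are double: C1-C3 drops to a single bond, C9-C6 drops to a single bond, and C3-C9 rises to a double bond. C1 and C6 are drawn as stereocentres in the product.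

A reaction energy is the difference between the separate, relaxed molecules of the two sides; the geometries come from B3LYP-D3(BJ)/def2-SVP and stay the same at both levels; all energies are electronic energies in the gas phase. For this step the calculation gives a reaction energy of -45.0 kcal/mol at B3LYP-D3(BJ)/def2-SVP and of -38.4 kcal/mol at B3LYP-D3(BJ)/def2-TZVP; that is a shift of +6.6 kcal/mol. For this class (389 counted steps), the median shift is +7.0 kcal/mol, with eight of ten between +6.3 kcal/mol and +8.0 kcal/mol; this step is among those counted and lies inside that span. With a further step of this class in hand, the class's rule gives its reaction energy at B3LYP-D3(BJ)/def2-TZVP as the one at B3LYP-D3(BJ)/def2-SVP plus 7.0 kcal/mol, allowing 1.0 kcal/mol (how far the span above reaches from its median); what the margin covers is the shift's spread among the counted steps, not the error of either level. Applied to this step, the rule turns -45.0 kcal/mol into -38.0 kcal/mol (plus 7.0 kcal/mol), against -38.4 kcal/mol at B3LYP-D3(BJ)/def2-TZVP; the difference, 0.4 kcal/mol, is inside the margin. On the same geometries the more reliable ωB97M-V/def2-TZVP gives this step a reaction energy of -47.8 kcal/mol.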